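Which bonds form, which break and which change their order in the step `C/[C:9]([CH3:7])=[CH:2]/[CH:3]=[N:4]/C(F)(F)F>>C[C:9](=[CH2:7])/[CH:2]=[CH:3]\[NH:4]C(F)(F)F`? In the reactant `CC(C)=C/C=N/C(F)(F)F`, C9 carries two methyl groups, one of them being C7 with H7 among its three hydrogens, and C9 is doubly bonded to C2. C2 and C3 each bear one hydrogen and are joined by a single bond. C3 is doubly bonded to N4, and N4 carries a trifluoromethyl group and no hydrogen. As drawn, from left to right, this step is a [1,5] sigmatropic shift of hydrogen from a methyl group, cis to the imine carbon and facing the lone pair of nitrogen, to the nitrogen of a 1-azadiene, giving a dienamine. The product is `[CH2:7]=[C:9](C)/[CH:2]=[CH:3]\[NH:4]C(F)(F)F`. The bond H7-N4 is new on this side and the bond H7-C7 is gone: H7 passes from C7 to N4. C7 is a methylene end with two hydrogens, and C7-C9 rises to a double bond. C9-C2 drops to a single bond. C2-C3 rises to a double bond. C3-N4 drops to a single bond. In the product, C9 bears C7, C2 and a methyl group, while N4 bears C3, the former H7 and the trifluoromethyl group. Each reaction energy is taken between the reactant and the product, each at its lowest located minimum; the geometries come from B3LYP-D3(BJ)/def2-SVP and stay the same at both levels; all energies are electronic energies in the gas phase. For this step the calculation gives a reaction energy of 4.0 kcal/mol at M06-2X/def2-TZVP and of 4.9 kcal/mol at ωB97M-V/def2-TZVP; the shift is +0.9 kcal/mol. Within the class, over 71 counted steps, the median shift is +1.1 kcal/mol and eight of ten fall between +0.7 kcal/mol and +1.4 kcal/mol; this step is among those counted and lies inside that span. For a further step of this class, the reaction energy at ωB97M-V/def2-TZVP is estimated as the one at M06-2X/def2-TZVP plus 1.1 kcal/mol, give or take 0.4 kcal/mol, that span's farthest reach from its median; that margin is on the change of level alone. On this step: 4.0 kcal/mol plus 1.1 kcal/mol gives 5.1 kcal/mol; the calculation at ωB97M-V/def2-TZVP has 4.9 kcal/mol; the difference, 0.2 kcal/mol, is inside the margin.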